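`COC(=O)[N-:6][N+:8](C)=[CH2:5].CC[C:4]#[CH:2]`

Two bonds have to be made, C5-C2 and N6-C4, and no bond is drawn as broken outright: `COC(=O)[N-:6][N+:8](C)=[CH2:5].CC[C:4]#[CH:2]>>CC[C:4]1=[CH:2][CH2:5][N:8](C)[N:6]1C(=O)OC`. The step drawn here, read from left to right, is a 1,3-dipolar cycloaddition of an azomethine imine to an alkyne.

The structures say which atoms are involved. In the partner `[CH2:5]=[N+:8](C)[N-:6]C(=O)OC`, N6 carries the methoxycarbonyl group and a formal negative charge. N8 carries a methyl group and a formal positive charge, and it is double-bonded to the methylene carbon C5. In the partner `[CH:2]#[C:4]CC`, C4 carries the ethyl group, and C2 is the terminal alkyne carbon with its hydrogen.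

The drawn product `CC[C:4]1=[CH:2][CH2:5][N:8](C)[N:6]1C(=O)OC` holds a five-membered ring. That ring runs through C4, C2, C5, N8 and N6. The terminal carbon C2 ends up joined to C5, and the ethyl-bearing C4 ends up joined to N6. C5-N8 drops to a single bond. C2-C4 is drawn triple on the left and double on the right. N8 keeps its methyl group, N6 keeps its methoxycarbonyl group, and the formal charges on these two nitrogens are gone from the drawing on the right.

The drawing leaves open how high the path climbs and how the two new bonds share it. For the energies, what follows is electronic energy at B3LYP-D3(BJ)/def2-SVP in the gas phase, with each barrier counted from the complex of the two partners, wherever nothing else is named. For the bonds, the charges are IAO charges and the bond orders are of Wiberg's kind, in the IAO basis.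

Where does the transition state lie? The transition state comes at 27% of the stretch of the path in which the bonds change. Look next at the atoms C5, C2, N6 and C4: the point at 26% of the stretch of the path in which the bonds change has an electronic energy at B3LYP-D3(BJ)/def2-SVP in the gas phase of 10.9 kcal/mol above the complex of the two partners, with 2.15 Å for C5-C2 (bond order 0.34), 2.53 Å for N6-C4 (0.17).

How far have the two new bonds come at the transition state? The two forming bonds have made 26% of their change in bond order at the transition state, on average: by that measure (under 40% early, over 60% late) it is early; where it lies on the way, in per cent of the stretch, is another measure.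

How high is the climb? The calculation finds a barrier of 10.9 kcal/mol at B3LYP-D3(BJ)/def2-SVP in the gas phase, in electronic energy, above the complex of the two partners. Beside it stands a barrier of 14.0 kcal/mol at ωB97M-V/def2-TZVP//B3LYP-D3(BJ)/def2-SVP in the gas phase, in electronic energy, above the complex of the two partners.

The path runs in one stage. Do C5-C2 and N6-C4 change together, or one after the other? Along the path N6-C4 lags behind C5-C2. In the calculation, C5-C2 is half changed at 34% of the stretch of the path in which the bonds change, and N6-C4 is half changed at 58% of that stretch.

What remains is the far part of the path. Look once more at the atoms C5, C2, N6 and C4: the point at 98% of the stretch of the path in which the bonds change has an electronic energy at B3LYP-D3(BJ)/def2-SVP in the gas phase of 44.6 kcal/mol below the complex of the two partners, with 1.52 Å for C5-C2 (bond order 1.01), 1.48 Å for N6-C4 (0.95).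

The path goes on beyond the point at 98% of that stretch: the energy there is still 10.4 kcal/mol above the minimum at the product end of the path. For the step as a whole, the calculation finds a -55.0 kcal/mol reaction energy at B3LYP-D3(BJ)/def2-SVP in the gas phase, in electronic energy, between the minima at the two ends of the path.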